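Notes to self on the bromofuran plus aldehyde cycloaddition, `Br[c:9]1[cH:6][cH:8]o[cH:2]1.C1CC1[CH:4]=[O:5]>>Br[C:9]1=[CH:6][C@H:8]2O[C@@H:2]1[C@H:4](C1CC1)[O:5]2`.

Start from the drawings. The ring partner `Br[c:9]1[cH:6][cH:8]o[cH:2]1` is a five-membered ring with one oxygen. That oxygen is flanked by C2 and C8, both carrying a hydrogen. The bromine sits on C9, which is the neighbour of C2; C6 carries a hydrogen and links C9 to C8. The other partner `C1CC1[CH:4]=[O:5]` is an aldehyde: C4 holds the cyclopropyl ring and a hydrogen, and O5 is the carbonyl oxygen.

In the product `Br[C:9]1=[CH:6][C@H:8]2O[C@@H:2]1[C@H:4](C1CC1)[O:5]2` the carbonyl carbon is attached at the brominated side: C2-C4 forms. The carbonyl oxygen goes to the other carbon next to the ring oxygen: C8-O5 forms. Inside the old ring C9-C6 rises to a double bond. C2-C9 drops to a single bond, and C6-C8 drops to a single bond as well. C4-O5 drops to a single bond too. The cyclopropyl ring and the bromine are carried along unchanged. At the saddle point the reacting atoms form a ring of six atoms, and the approach is exo.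

What is open: how high is the barrier, where does the product lie against the two starting molecules, and how do both numbers depend on the level used for the energy? The saddle point and the minima on both sides were optimised at B3LYP-D3(BJ)/def2-SVP; every other level is a single point on those structures.

Convention for these notes: energies are given in electronic energy at B3LYP-D3(BJ)/def2-SVP in the gas phase, unless something else is named, and a barrier is counted from the separated molecules.

At the geometry's own level the calculation gives a 25.6 kcal/mol barrier in electronic energy above the separated molecules at B3LYP-D3(BJ)/def2-SVP in the gas phase. The product side comes with a reaction energy in electronic energy between the separate, relaxed molecules of the two sides at B3LYP-D3(BJ)/def2-SVP in the gas phase that comes to 6.4 kcal/mol.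

Basis sets next, keeping the same functional. One alternative yields a 24.6 kcal/mol barrier in electronic energy above the separated molecules at B3LYP-D3(BJ)/6-31G(d)//B3LYP-D3(BJ)/def2-SVP in the gas phase, along with a reaction energy in electronic energy between the separate, relaxed molecules of the two sides at B3LYP-D3(BJ)/6-31G(d)//B3LYP-D3(BJ)/def2-SVP in the gas phase that comes to 4.6 kcal/mol. The triple-zeta single point has a 28.3 kcal/mol barrier in electronic energy above the separated molecules at B3LYP-D3(BJ)/def2-TZVP//B3LYP-D3(BJ)/def2-SVP in the gas phase. As for the shift, going from B3LYP-D3(BJ)/def2-SVP to B3LYP-D3(BJ)/def2-TZVP//B3LYP-D3(BJ)/def2-SVP, in electronic energy in the gas phase, raises the barrier, counted from the separated molecules, by 2.7 kcal/mol. The product there sits at a reaction energy in electronic energy between the separate, relaxed molecules of the two sides at B3LYP-D3(BJ)/def2-TZVP//B3LYP-D3(BJ)/def2-SVP in the gas phase that comes to 10.9 kcal/mol.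

Now the other functionals. The first returns a 21.7 kcal/mol barrier in electronic energy above the separated molecules at PBE0-D3(BJ)/def2-SVP//B3LYP-D3(BJ)/def2-SVP in the gas phase. Going from B3LYP-D3(BJ)/def2-SVP to PBE0-D3(BJ)/def2-SVP//B3LYP-D3(BJ)/def2-SVP, in electronic energy in the gas phase, lowers the barrier, counted from the separated molecules, by 3.9 kcal/mol. Its product side has a reaction energy in electronic energy between the separate, relaxed molecules of the two sides at PBE0-D3(BJ)/def2-SVP//B3LYP-D3(BJ)/def2-SVP in the gas phase that comes to -1.6 kcal/mol. The remaining level has a 26.8 kcal/mol barrier in electronic energy above the separated molecules at ωB97X-D/def2-SVP//B3LYP-D3(BJ)/def2-SVP in the gas phase and a reaction energy in electronic energy between the separate, relaxed molecules of the two sides at ωB97X-D/def2-SVP//B3LYP-D3(BJ)/def2-SVP in the gas phase that comes to 2.2 kcal/mol. For the shift, going from B3LYP-D3(BJ)/def2-SVP to ωB97X-D/def2-SVP//B3LYP-D3(BJ)/def2-SVP, in electronic energy in the gas phase, raises the barrier, counted from the separated molecules, by 1.2 kcal/mol. Outside that comparison, ωB97M-V/def2-TZVP, which benchmarks usually find more accurate, gives this step a barrier of 26.5 kcal/mol and a reaction energy of +2.3 kcal/mol on the same geometries.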